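Look at what sits on the reacting atoms in `COC(=O)O[C:6](=[CH2:1])[CH2:4][S:2][C:9]#[N:8]>>COC(=O)O[C:6]([CH2:1][N:8]=[C:9]=[S:2])=[CH2:4]`. C6 carries the oxygen of the methyl carbonate and is double-bonded to C1, a bare methylene end. The other neighbour of C6 is C4, a methylene that holds sulfur S2. S2 in turn carries the cyano group, with C9 triple-bonded to N8. On the right-hand side, the nitrogen N8 sits on C1, C9 stands between N8 and S2, and C4 has become the methylene end of the double bond. The carbonate group stays on C6 on both sides.

The bond changes can be read straight off the drawing. N8-C1 forms and S2-C4 breaks. C4-C6 rises to a double bond, C6-C1 drops to a single bond, and C9-S2 rises to a double bond. N8-C9 is drawn triple on the left and double on the right.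

As drawn, from left to right, this step is a [3,3]-sigmatropic rearrangement of an allylic cyanate or thiocyanate to an isocyanate or isothiocyanate.

At the saddle point the reacting atoms form a ring of six atoms: C1, C6, C4, S2, C9 and N8. That saddle point and the minima on both sides were optimised at B3LYP-D3(BJ)/def2-SVP in the gas phase, and each other level here is a single point on those structures.

Anyone planning to make this isothiocyanate has three questions. How high is the barrier? How much energy separates the two ends of the step? And how far do those numbers differ from level to level?

Unless something else is named, an energy here is an electronic energy at B3LYP-D3(BJ)/def2-SVP in the gas phase and a barrier is counted from the reactant at its lowest located minimum. For this rearrangement the calculation finds a 22.0 kcal/mol barrier in electronic energy above the reactant at its lowest located minimum at B3LYP-D3(BJ)/def2-SVP in the gas phase. The two ends of the step are separated by a reaction energy that comes to -11.7 kcal/mol in electronic energy between the reactant and the product, each at its lowest located minimum at B3LYP-D3(BJ)/def2-SVP in the gas phase.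

The level with the nearest name comes next. On the optimised structures the step now carries a 21.1 kcal/mol barrier in electronic energy above the reactant at its lowest located minimum at B3LYP/6-31G(d)//B3LYP-D3(BJ)/def2-SVP in the gas phase. Its two ends show a reaction energy that comes to -10.3 kcal/mol in electronic energy between the reactant and the product, each at its lowest located minimum at B3LYP/6-31G(d)//B3LYP-D3(BJ)/def2-SVP in the gas phase. Set against B3LYP-D3(BJ)/def2-SVP, B3LYP/6-31G(d)//B3LYP-D3(BJ)/def2-SVP moves the barrier, counted from the reactant at its lowest located minimum, by 0.9 kcal/mol: the two values count as about the same; both barriers are in electronic energy in the gas phase.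

What do the two remaining levels say about this saddle point? Take ωB97X-D/def2-TZVP next. The single point arrives at a 29.5 kcal/mol barrier in electronic energy above the reactant at its lowest located minimum at ωB97X-D/def2-TZVP//B3LYP-D3(BJ)/def2-SVP in the gas phase. For the step from end to end it has a reaction energy that comes to -6.7 kcal/mol in electronic energy between the reactant and the product, each at its lowest located minimum at ωB97X-D/def2-TZVP//B3LYP-D3(BJ)/def2-SVP in the gas phase. Set against B3LYP-D3(BJ)/def2-SVP, ωB97X-D/def2-TZVP//B3LYP-D3(BJ)/def2-SVP raises the barrier, counted from the reactant at its lowest located minimum, by 7.5 kcal/mol; both barriers are in electronic energy in the gas phase.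

That leaves ωB97M-V/def2-TZVP. Here the rearrangement carries a 30.1 kcal/mol barrier in electronic energy above the reactant at its lowest located minimum at ωB97M-V/def2-TZVP//B3LYP-D3(BJ)/def2-SVP in the gas phase. The two ends of the step show a reaction energy that comes to -4.0 kcal/mol in electronic energy between the reactant and the product, each at its lowest located minimum at ωB97M-V/def2-TZVP//B3LYP-D3(BJ)/def2-SVP in the gas phase. Set against B3LYP-D3(BJ)/def2-SVP, ωB97M-V/def2-TZVP//B3LYP-D3(BJ)/def2-SVP raises the barrier, counted from the reactant at its lowest located minimum, by 8.1 kcal/mol; both barriers are in electronic energy in the gas phase.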